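The ring of atoms in which the bonds change belongs to this step, drawn here in full: `N#C[C@@H:1]1[CH2:9][C@@H:8]1O>>N#C/[C:1]([CH3:9])=[CH:8]\O`. The bonds that change in this step: a carbon-hydrogen bond forms, a carbon-carbon bond breaks, a carbon-hydrogen bond breaks and a carbon-carbon single bond becomes a double bond; the members of its class, steps that start from one molecule, drawn from two public data sets and recomputed here, share this pattern. In the steps of one class the same bonds change and the same ones share an atom; the members have at most 10 non-hydrogen atoms.

Reading the drawing: the reactant is a cyclopropane, and its three ring carbons are C1, C8 and C9. C1 carries the cyano group and the hydrogen H1. C8 carries a hydroxyl group and one hydrogen. C9 is the methylene corner, with two hydrogens and no substituent. At the saddle point C1, H1, C9 and C8 make up the ring of four reacting atoms. Two bonds break, C8-C9 and C1-H1, and one forms, C9-H1. With C8-C9 gone, the three-membered ring is open. H1 is bonded to C1 in the reactant and to C9 in the product, and those two carbons are direct neighbours. C8-C1, a single ring bond in the reactant, rises to a double bond. The product is an open-chain enol with a nitrile group: the new double bond has the cyano group and a methyl group on C1, and the hydroxyl group and one hydrogen on C8. That methyl group is C9, with the former H1 as its third hydrogen, and C1 now bears no hydrogen. As drawn, the cyano and hydroxyl groups stand on the same side of the double bond.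

In this class one molecule passes through the saddle point; its barriers here are measured from the minimum at the reactant end of the path, at B3LYP-D3(BJ)/def2-SVP, on that level's own geometries and harmonic frequencies, the gas ideal at 1 atm, 298.15 K. The Gibbs free energy of activation is the electronic barrier plus the changes in zero-point energy and thermal enthalpy, plus the entropy term, which is minus the temperature times the change in entropy. This step's barrier is 67.0 kcal/mol in electronic energy and 64.0 kcal/mol in free energy: a correction of -3.0 kcal/mol. Counted over 270 of the class's steps, the correction has a median of -3.1 kcal/mol; the middle four fifths reach from -6.1 kcal/mol to -2.0 kcal/mol; the step told here lies inside that range. The rule to carry over: electronic barrier less 3.1 kcal/mol gives the barrier in free energy, within 3.0 kcal/mol for at least four in five counted steps. What the median correction gives here, 63.9 kcal/mol, misses the computed 64.0 kcal/mol by 0.1 kcal/mol: inside the margin.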